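Which bonds have to be made and broken, named by their atom labels, in `C[C:2]1(C)[S:4][CH:1]=[CH:5][CH:7]=[C:8]1c1c(F)c(F)c(F)c(F)c1F>>C[C:2](C)=[C:8](c1c(F)c(F)c(F)c(F)c1F)/[CH:7]=[CH:5]\[CH:1]=[S:4]`?

The step drawn here, read from left to right, is a six-electron ring opening of a 2H-thiopyran, in which the bond from sulfur to the saturated ring carbon breaks, to an open-chain thiocarbonyl compound with a cis middle double bond.

S4-C2 has to be broken, and it is the one bond drawn as lost. No pair of atoms that is unlinked on the left is linked on the right. The new bonds of the step are extra bonds between atoms that are neighbours from the outset.

The left-hand molecule is a six-membered ring of one sulfur and five carbons. S4 has two neighbours in it, C1 and C2, each held by a single bond. C2 carries two methyl groups and is also bonded to C8. C8 bears a pentafluorophenyl group and is joined to C7 by a double bond. C7 is joined to C5 by a single bond, and C5 to C1 by a double bond. C1, C5 and C7 each hold one hydrogen.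

The right-hand molecule is an open chain that runs from C2 through C8, C7, C5 and C1 to S4. S4 is the end of this chain, and C1 is its one neighbour. S4-C1 rises to a double bond. C2-C8 rises to a double bond, which gives an alkene carbon, C2, with two methyl groups. C8-C7 drops to a single bond. C7-C5 rises to a double bond. C5-C1 drops to a single bond. C8, the other end of the alkene, has the pentafluorophenyl group and C7 as its further neighbours.

Both levels are run on one set of geometries, from B3LYP-D3(BJ)/def2-SVP; the comparison is of electronic energies in the gas phase; a reaction energy is the difference between the reactant and the product, each at its lowest located minimum.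

The reaction energy of this step is 17.8 kcal/mol at M06-2X/def2-TZVP, 19.4 kcal/mol at ωB97M-V/def2-TZVP: the reaction energy shifts by +1.6 kcal/mol.

In this class, with 290 steps counted, the shift has its median at +1.4 kcal/mol; +0.8 kcal/mol to +1.7 kcal/mol holds eight of ten; among those counted, this step lies inside that span.

As to a further step of the class, add 1.4 kcal/mol to its reaction energy at M06-2X/def2-TZVP to estimate the one at ωB97M-V/def2-TZVP; 0.6 kcal/mol is the margin, as far as that span reaches from the median; such a margin covers the move from one level to the other and says nothing of the error left at the second.

Worked on this step, 17.8 kcal/mol plus 1.4 kcal/mol makes 19.2 kcal/mol; the calculation at ωB97M-V/def2-TZVP has 19.4 kcal/mol; the two values lie 0.2 kcal/mol apart, inside the margin.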